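`[Cu:2]<-1(<-[CH:6](=[CH2:7]1)CSC1=CC(=O)C(NCCN2CC[NH:3]C2=O)=CC1=O)(<-[C:5]1N(C(C)C)C=CN1C(C)C)[B:4]1OCC[O:1]1`

The groups next to the metal come first, all gathered on Cu2 in this step: `[Cu:2]<-1(<-[CH:6](=[CH2:7]1)CSC1=CC(=O)C(NCCN2CC[NH:3]C2=O)=CC1=O)(<-[C:5]1N(C(C)C)C=CN1C(C)C)[B:4]1OCC[O:1]1>>[Cu:2](<-[C:5]1N(C(C)C)C=CN1C(C)C)[C@H:6](CSC1=CC(C(=CC1=O)NCCN1C([NH:3]CC1)=O)=O)[CH2:7][B:4]1OCC[O:1]1`

The ligands on Cu2 at the start include a diisopropyl imidazolylidene carbene and a boryl group. An arrow in the drawing marks a ligand atom that lends electrons to the metal, and arrows from neighbouring carbons stand together for one side-on hold. The alkene C6-C7 also sits on Cu2, and its C6 carries a thioether arm that ends in a quinone and a cyclic urea. The change drawn is an insertion of an alkene into a copper-boron bond that leaves copper on the inner carbon. As the drawing has it, C7-B4 forms, and Cu2-B4 and Cu2-C7 break. A neural network potential named OrbMol v2 gave geometries and energies; OrbMol v2 imitates ωB97M-V/def2-TZVPD, and a small network trained at that level on like steps corrected geometries and energies alike. All three points were calculated with paired spins, as a singlet.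

The forecaster saw the structures, the type of step, the method and a remark on the start, but no number. The forecaster reasoned that the carbene at C5 stayed on copper throughout and pushed electron density through the metal into the alkene. It judged B4 both a good migrating group and an electrophile, with a strongly donating bond to copper and an empty boron orbital. It expected C7 to lean toward that empty orbital while the alkene electrons and the copper-boron bond reorganised through a cyclic arrangement of Cu2, B4, C7 and C6. It reasoned that boron went to the unhindered terminal carbon and that copper kept C6, whose electron-withdrawing thioether-substituted methylene it expected to stabilise the developing carbon-copper bond. It judged that the boron ring and the remote isopropyl groups cost little, and it took the quinone and urea arm for a spectator apart from some dispersion contact. The forecaster expected a modest barrier from the already bound and polarised alkene, and a large release of energy as a strong boron-carbon bond and a copper-alkyl bond replaced a weak side-on contact and a copper-boron bond, with copper returning to a near-linear form. It also placed the saddle point early, with Cu2-B4 stretched only slightly.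

At the outset Cu2-B4 is 2.05 Å, at the top 2.03 Å. The guess of 2.13 Å for Cu2-B4 at the transition state lay 0.10 Å too long. At the top Cu2-C7 measures 1.97 Å; it is 2.03 Å at the outset and 2.99 Å at the finish. Cu2-C6 passes from 2.08 Å at the outset to 2.02 Å at the top and to 1.95 Å at the finish. At the top Cu2-C5 is 1.90 Å; it is 1.98 Å at the outset and 1.93 Å at the finish. At the outset C6-C7 is 1.38 Å, at the top 1.47 Å, at the finish 1.54 Å. C7-B4 is 1.56 Å at the finish. No length is given for C7-B4 at the saddle point, where the method is less certain. H3 is the hydrogen on the urea nitrogen, and O1 is an oxygen of the boron ring. The distance H3···O1 is 2.0 Å at the outset, 2.0 Å at the top and 2.1 Å at the finish.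

Counting starts at the starting form, with gas-phase electronic energy. The path passes through a saddle point 10.6 kcal/mol above the start. The barrier is that of a single starting conformer. The guess of 9.0 kcal/mol for the barrier proved 1.6 kcal/mol too low. The end lies 32.0 kcal/mol below the start, with a barrier of 42.6 kcal/mol for the way back. On the end minus the start the forecaster offered -25.0 kcal/mol, which is 7.0 kcal/mol too high. The drawing fixed the direction of addition, the calculation did not find it, and the direction with Cu2 on C7 is not told here. No other reactive group of the molecule was examined.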